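The step is drawn as `c1ccc([C:11](=[CH:3]/[CH:7]=[CH2:5])/[CH:8]=[CH:10]\[CH3:9])nc1>>c1ccc([C:11](/[CH:3]=[CH:7]\[CH3:5])=[CH:8]/[CH:10]=[CH2:9])nc1`. On the left, C9 is a methyl carbon bonded to C10, C5 is a methylene end bonded to C7, and a pyridyl ring stands on C11, the central carbon of the chain C9, C10, C8, C11, C3, C7, C5. On the right, C5 is the methyl carbon, C9 is the methylene end, and the pyridyl ring stands on C11 again. The H9-C9 bond breaks and the H9-C5 bond forms. C9-C10, C8-C11 and C3-C7 each rise to a double bond, while C10-C8, C11-C3 and C7-C5 each drop to a single bond. As drawn, from left to right, this step is a [1,7]-sigmatropic hydrogen shift.

The forecaster pictured a helical transition state. It reasoned that this shift should be comparatively easy. The forecaster thought the pyridyl group on C11 should accept some electron density and slightly ease the shift. It also thought the group should force a more twisted helix. The forecaster reasoned that the two sides are one molecule with methyl and methylene end exchanging roles. It expected the two sides to be equal in energy.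

How high is the climb? Unless something else is named, an energy here is an electronic energy at ωB97M-V/def2-TZVP on geometries from B3LYP-D3(BJ)/def2-SVP in the gas phase, and a barrier is counted from the reactant at its lowest located minimum. The calculation gives a barrier in electronic energy above the reactant at its lowest located minimum at ωB97M-V/def2-TZVP//B3LYP-D3(BJ)/def2-SVP in the gas phase that comes to 29.5 kcal/mol. The blind forecast of 23.0 kcal/mol for the barrier in electronic energy above the reactant at its lowest located minimum at ωB97M-V/def2-TZVP//B3LYP-D3(BJ)/def2-SVP in the gas phase came out 6.5 kcal/mol too low.

Zero-point energy is the energy of vibration that a molecule keeps even in its lowest vibrational state. With that term included, the step has a barrier in electronic energy with zero-point energy above the reactant at its lowest located minimum at ωB97M-V/def2-TZVP//B3LYP-D3(BJ)/def2-SVP in the gas phase that comes to 27.2 kcal/mol. Enthalpy is the next kind, with a barrier in enthalpy above the reactant at its lowest located minimum at ωB97M-V/def2-TZVP//B3LYP-D3(BJ)/def2-SVP in the gas phase that comes to 26.3 kcal/mol. Free energy comes next, and its harmonic treatment yields a barrier in free energy (harmonic, 1 atm) above the reactant at its lowest located minimum at ωB97M-V/def2-TZVP//B3LYP-D3(BJ)/def2-SVP in the gas phase that comes to 28.7 kcal/mol. With the low modes treated after Grimme, the step shows a barrier in free energy (low modes after Grimme, 1 atm) above the reactant at its lowest located minimum at ωB97M-V/def2-TZVP//B3LYP-D3(BJ)/def2-SVP in the gas phase that comes to 28.4 kcal/mol. The other standard state gives the harmonic treatment a barrier in free energy (harmonic, 1 M) above the reactant at its lowest located minimum at ωB97M-V/def2-TZVP//B3LYP-D3(BJ)/def2-SVP in the gas phase that comes to 28.7 kcal/mol. For the Grimme treatment, that standard state yields a barrier in free energy (low modes after Grimme, 1 M) above the reactant at its lowest located minimum at ωB97M-V/def2-TZVP//B3LYP-D3(BJ)/def2-SVP in the gas phase that comes to 28.4 kcal/mol.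

The structures can also stay in place while the functional changes. Keeping the structures of the saddle point and of the minima on both sides as B3LYP-D3(BJ)/def2-SVP gave them, the barrier in electronic energy above the reactant at its lowest located minimum in the gas phase is 22.4 kcal/mol at B3LYP-D3(BJ)/def2-SVP, 27.7 kcal/mol at M06-2X/def2-TZVP, 22.3 kcal/mol at PBE0-D3(BJ)/def2-TZVP and 29.5 kcal/mol at ωB97M-V/def2-TZVP. Each of two functionals can then be placed beside the one that produced the geometries. Set against B3LYP-D3(BJ)/def2-SVP, M06-2X/def2-TZVP//B3LYP-D3(BJ)/def2-SVP raises the barrier, counted from the reactant at its lowest located minimum, by 5.3 kcal/mol, both in electronic energy in the gas phase. Set against B3LYP-D3(BJ)/def2-SVP, PBE0-D3(BJ)/def2-TZVP//B3LYP-D3(BJ)/def2-SVP moves the barrier, counted from the reactant at its lowest located minimum, by 0.1 kcal/mol, which counts as about the same, both in electronic energy in the gas phase.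

The continuum media enter last. Going from the gas phase to a conductor-like polarizable continuum model of acetonitrile at B3LYP-D3(BJ)/def2-SVP, in electronic energy, moves the barrier, counted from the reactant at its lowest located minimum, by 0.3 kcal/mol, which counts as about the same, and going from the gas phase to the SMD (solvation model based on density) continuum model of acetonitrile at B3LYP-D3(BJ)/def2-SVP, in electronic energy, moves the barrier, counted from the reactant at its lowest located minimum, by 0.6 kcal/mol, which counts as about the same. The other medium comes next. Going from the gas phase to a conductor-like polarizable continuum model of toluene at B3LYP-D3(BJ)/def2-SVP, in electronic energy, moves the barrier, counted from the reactant at its lowest located minimum, by 0.2 kcal/mol, which counts as about the same, and going from the gas phase to the SMD (solvation model based on density) continuum model of toluene at B3LYP-D3(BJ)/def2-SVP, in electronic energy, moves the barrier, counted from the reactant at its lowest located minimum, by 0.3 kcal/mol, which counts as about the same.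

The step ends at the product. The two sides show a reaction energy of 0.0 kcal/mol in electronic energy between the separate, relaxed molecules of the two sides at ωB97M-V/def2-TZVP//B3LYP-D3(BJ)/def2-SVP in the gas phase. The blind forecast of 0.0 kcal/mol for the reaction energy in electronic energy between the separate, relaxed molecules of the two sides at ωB97M-V/def2-TZVP//B3LYP-D3(BJ)/def2-SVP in the gas phase came out exactly right, which counts as a hit. The path shows a reaction energy of 1.7 kcal/mol in electronic energy between the minima at the two ends of the path at ωB97M-V/def2-TZVP//B3LYP-D3(BJ)/def2-SVP in the gas phase. The path also has a reaction energy of 2.0 kcal/mol in electronic energy between the minima at the two ends of the path at B3LYP-D3(BJ)/def2-SVP in the gas phase.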